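Notes to self, starting at the reactant end of the path, with every bond still where the drawing has it. The whole step: `CC(C)(C1CCC1)[c:3]1[n:5][s:2][c:9](=O)[o:4]1>>CC(C)(C1CCC1)[C:3]#[N+:5][S-:2].O=[C:9]=[O:4]`. As drawn, from left to right, this step is a loss of carbon dioxide from a 1,3,4-oxathiazol-2-one to a nitrile sulfide.

The reactant is `CC(C)([c:3]1[n:5][s:2][c:9](=O)[o:4]1)C1CCC1`. Its ring has five atoms, and going round them gives C3, N5, S2, C9, O4 and back to C3. C3 and N5 are drawn with a double bond between them. S2 is bonded to N5 and to C9. C9 carries a carbonyl oxygen outside the ring, an atom with no label, and is also bonded to O4, which closes the ring back to C3. The one substituent on the ring stands on C3: a carbon with no hydrogen on it, bearing two methyl groups and a cyclobutyl group. N5, S2, C9 and O4 bear no alkyl group, and no ring atom bears a hydrogen.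

On the product side there are two molecules. The nitrile sulfide is `CC(C)([C:3]#[N+:5][S-:2])C1CCC1`: it keeps C3 with its side chain, and the atoms run C3, N5, S2, with a triple bond between C3 and N5, a formal plus charge on N5 and a formal minus charge on S2. The other molecule is `O=[C:9]=[O:4]`, carbon dioxide, made of C9, O4 and the carbonyl oxygen.

Now the bonds. C3-O4 breaks. S2-C9 breaks. With those two cut, the ring comes apart into two fragments, one holding C3, N5 and S2, the other holding C9, O4 and the carbonyl oxygen. No pair of atoms that is unbonded in the reactant ends up bonded in the products, so no new bond forms. The other two changes lie in bonds already present. C9-O4 rises to a double bond. C3-N5 gains bond order, drawn double in the ring and triple in the nitrile sulfide. The nitrogen-sulfur bond is drawn single at both ends of the path, and so is the carbon-carbon bond that ties the side chain to the ring.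

What I want to pin down: how far have C3-O4 and S2-C9 come at the saddle point, and where does that put this step among its kind?

Energies are electronic, at B3LYP-D3(BJ)/def2-SVP in the gas phase, counted from the minimum at the reactant end of the path; how far a bond has come means the share made of its change in Wiberg bond order between the path's two ends. This step's barrier is 30.0 kcal/mol and its reaction energy +7.3 kcal/mol. The saddle point in numbers: C3-O4 2.07 Å (bond order 0.26) and S2-C9 2.16 Å (bond order 0.55). The 210 steps of its class, computed alike, have a median of 62% for how far the two breaking bonds have come at the saddle point, and eight of ten lie between 61% and 63%; here it is 61% on the mean: this step lies at the lower edge of that span, within a point of its end. Up to a reaction energy of +8.4 kcal/mol, their median, these steps make up the less uphill half, with saddle points at a median of 62%; the other half at 62%: within a point of each other: in this class the two halves do not part; this step is of the less uphill half. Beside two other classes computed alike, from the most downhill on, each with its median reaction energy and the median of how far the bonds have come at its saddle points: 656 steps of the kind a 1,3-dipolar cycloaddition of a sulfine (a thiocarbonyl oxide) to an alkyne: -56.8 kcal/mol, 30%; 62 steps of the kind a gas-phase addition of the O-H bond of a single water or alcohol molecule across a carbonyl oxide: -31.1 kcal/mol, 27%; this step's own class, 210 steps: +8.4 kcal/mol, 62%. Of every 100 steps of this step's class 100 have the bond in C3-O4's place further along at the saddle point, 0 the one in S2-C9's place, and in 0 the two are level or no call can be made; in this step C3-O4 is the further along. On a next step of this step's class allow for one point to either side of the class's median: eight of ten or more of its steps lie within that. At the more reliable ωB97M-V/def2-TZVP the median reaction energy for this step's class would be about +17 kcal/mol in place of +8.4 kcal/mol. At ωB97M-V/def2-TZVP the median reaction energy for the 1,3-dipolar cycloaddition of a sulfine to an alkyne would be about -49 kcal/mol in place of -56.8 kcal/mol.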